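A: In `O(C(=O)/[CH:7]=[CH:6]/c1c(=O)[nH]c(n(c1)[C@@H]1O[C@H](CO)[C@H](C1)O)=O)C.[CH:3]1=[CH:5]C[CH:4]=[CH:9]1>>O1[C@@H]([C@H](C[C@@H]1n1cc(c([nH]c1=O)=O)[C@@H:6]1[C@H:7]([C@@H:4]2[CH:9]=[CH:3][C@H:5]1C2)C(=O)OC)O)CO`, the alkene carbon C7 carries the ester group and C6 carries the uracil ring. On the other partner, C5 and C4 are the diene termini, and the ring methylene group joins them.

B: What has to change between the two sides?

A: C6-C5 forms and C7-C4 forms. C7-C6 becomes a single bond, C5-C3 falls to a single bond, C9-C4 drops to a single bond, and C3-C9 becomes a double bond.

A: The reaction is a Diels-Alder reaction.

B: What would one expect from these groups alone?

A: The forecaster was shown the structures, the changing bonds, the method and the questions, but no number. The forecaster reasoned that the ester group on C7 would activate the alkene and that the uracil ring would extend its conjugation.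

B: Would that activation come free?

A: The forecaster reasoned that substitution at both alkene carbons would add cost. It also reasoned that forming the new bonds would sacrifice the conjugation between the uracil ring, the alkene and the ester group. The forecaster thought the ring nitrogen would make the alkene a weaker acceptor than a plain acrylate.

B: And what would separate the two new bonds?

A: The forecaster reasoned that the ester group would make C6 the main electrophilic site, so C6-C5 should be the shorter of the two at the saddle point. The forecaster judged that the uracil ring on C6 and its competing conjugation would temper the difference.

B: Now the transition state. How long are those bonds?

A: The computed structure has lengths of 2.16 Å for C6-C5 and 2.22 Å for C7-C4 in the transition structure. The forecast of 2.18 Å for C6-C5 came out 0.02 Å too long. The forecast of 2.30 Å for C7-C4 ended up 0.08 Å too long.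

B: What about their bond orders?

A: The charges and the Wiberg bond orders stem from GFN2-xTB. The new bonds show C6-C5 with a bond order of 0.34 in the transition structure and C7-C4 with a bond order of 0.31. The alkene bond has C7-C6 with a bond order of 1.41. Around the diene, the calculation shows C5-C3 with a bond order of 1.43, C3-C9 with a bond order of 1.42 and C9-C4 with a bond order of 1.45.

B: Which partner gives electrons?

A: The cyclopentadiene has given up electron density at the saddle point, and the substrate has taken up electron density at the transition state.

B: How high does the barrier lie?

A: The origin of the energies and geometries is the neural network potential OrbMol v2. The potential imitates ωB97M-V with def2-TZVPD. A small network trained on like steps at the potential's target DFT level corrected both geometries and energies. The zero is the complex of the two partners, in gas-phase electronic energy. The calculation finds a 19.9 kcal/mol barrier. The blind guess of 18.0 kcal/mol for the barrier was 1.9 kcal/mol too low. The barrier counts from a single conformer and arrangement of the partners, and a lower one may exist.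

B: And the product?

A: The new bonds show C6-C5 of length 1.57 Å at the product end and a C7-C4 distance of 1.57 Å in the path's last minimum. For the whole step, the calculation puts a -21.1 kcal/mol reaction energy from the first minimum to the last. The carbonyl group on the alkene lies away from the diene (exo), and the other approach is not told here.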